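In `CS[C:1](=[S:8])[O:2][C@@H:7](C)[CH2:3]CCOC(C)=O>>CS[C:1]([SH:8])=[O:2].CC(=O)OCC/[CH:3]=[CH:7]/C`, C7 on the left carries a methyl group, a hydrogen, O2 and C3. C3 carries H3, a second hydrogen and a two-carbon chain that ends at the oxygen of an acetate ester. O2 links C7 to C1, and C1 bears the thione sulfur S8 and a methylthio group.

The step drawn here, read from left to right, is a Chugaev elimination.

What stands on each side? The left holds one molecule, `CS[C:1](=[S:8])[O:2][C@@H:7](C)[CH2:3]CCOC(C)=O`, with C7 as its stereocentre. The right holds two: `CS[C:1](=[O:2])[SH:8]`, the small fragment with C1, O2, S8 and H3, and `C/[CH:7]=[CH:3]/CCOC(C)=O`, an acetate ester of a five-carbon alcohol, with the methyl group on C7 drawn trans to the chain on C3.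

Which bonds are gone and which are new? C3-H3 breaks, and H3 passes to S8, where H3-S8 forms. C7-O2 breaks, which parts the two fragments. C3-C7 rises to a double bond. O2-C1 rises to a double bond as well, and C1-S8 drops to a single bond.

By reaction energy is meant the difference between the separate, relaxed molecules of the two sides; the comparison is of electronic energies in the gas phase; both levels are run on one set of geometries, from B3LYP-D3(BJ)/def2-SVP.

This step's reaction energy reads 18.4 kcal/mol at B3LYP-D3(BJ)/def2-SVP and 15.0 kcal/mol at ωB97M-V/def2-TZVP; the shift is -3.4 kcal/mol.

Within the class, over 224 counted steps, the same change of level shifts the reaction energy by -2.2 kcal/mol in the median, by -3.4 kcal/mol to -0.6 kcal/mol in eight of ten; this step, one of those counted, lies at the lower end of that span.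

As to a further step of the class, the reaction energy at ωB97M-V/def2-TZVP is estimated as the one at B3LYP-D3(BJ)/def2-SVP less 2.2 kcal/mol; 1.6 kcal/mol is the margin, as far as that span reaches from the median; what the margin covers is the shift's spread among the counted steps, not the error of either level; a margin of more than half the median (1.6 kcal/mol on 2.2 kcal/mol) leaves the sign of the shift settled in eight cases of ten and its size open between -3.4 kcal/mol and -0.6 kcal/mol: what carries over is which way, not how far.

For this step the rule yields 18.4 kcal/mol less 2.2 kcal/mol, that is 16.2 kcal/mol, against 15.0 kcal/mol at ωB97M-V/def2-TZVP, 1.2 kcal/mol away, inside the margin; without the median shift the two values lie 3.4 kcal/mol apart.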